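`C/[CH:5]=[CH:7]\CO.N[C:9](=O)[OH:2]`

How much does the barrier of this step depend on the level of theory used for the energy?

Begin with the groups around the reacting atoms. In one molecule, C5 and C7 are joined by a double bond; a methyl group sits on C5 and a hydroxymethyl group on C7. In its partner, C9 carries an amino group, a carbonyl oxygen and the hydroxyl oxygen O2. The step as drawn is `C/[CH:5]=[CH:7]\CO.N[C:9](=O)[OH:2]>>C[CH:5]([C:9](N)=O)[CH:7](CO)[OH:2]`.

Now read across the arrow. Two bonds form, C5-C9 and C7-O2. C9-O2 breaks, and C7-C5 drops to a single bond. In the product, C5 holds the methyl group and the amide carbon C9, while C7 holds O2 as a hydroxyl group, along with the hydroxymethyl group. At the saddle point, the reacting atoms C5, C7, O2 and C9 form a ring of four atoms.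

The saddle point and the minima on both sides were optimised at B3LYP-D3(BJ)/def2-SVP, and every other level is a single point on those geometries. That leaves two open questions. What does each of the other levels do to the barrier of this step? And how high is the barrier at each of them?

For this step, energies are given in electronic energy at B3LYP-D3(BJ)/def2-SVP in the gas phase, unless something else is named, and a barrier is counted from the separated molecules. Begin with the level that has the same basis set as the geometry's own level: in electronic energy in the gas phase, the change from B3LYP-D3(BJ)/def2-SVP to B3LYP/def2-SVP//B3LYP-D3(BJ)/def2-SVP raises the barrier, counted from the separated molecules, by 7.7 kcal/mol. Now take a level with another functional and another basis set: in electronic energy in the gas phase, the change from B3LYP-D3(BJ)/def2-SVP to M06-2X/def2-TZVP//B3LYP-D3(BJ)/def2-SVP raises the barrier, counted from the separated molecules, by 9.4 kcal/mol. The remaining level keeps that basis set and has yet another functional: in electronic energy in the gas phase, the change from B3LYP-D3(BJ)/def2-SVP to ωB97M-V/def2-TZVP//B3LYP-D3(BJ)/def2-SVP raises the barrier, counted from the separated molecules, by 6.8 kcal/mol.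

With the shifts in hand, we can turn to the barriers themselves, starting from the level of the geometry, which has a barrier of 55.8 kcal/mol in electronic energy above the separated molecules at B3LYP-D3(BJ)/def2-SVP in the gas phase. Taking the levels in the same order, the calculation has a barrier of 63.5 kcal/mol in electronic energy above the separated molecules at B3LYP/def2-SVP//B3LYP-D3(BJ)/def2-SVP in the gas phase. Next comes a barrier of 65.2 kcal/mol in electronic energy above the separated molecules at M06-2X/def2-TZVP//B3LYP-D3(BJ)/def2-SVP in the gas phase. The series closes with a barrier of 62.7 kcal/mol in electronic energy above the separated molecules at ωB97M-V/def2-TZVP//B3LYP-D3(BJ)/def2-SVP in the gas phase.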